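Start with what the drawing settles. The 3-nitrophenyl member reacts as `C[C:4]1(C)[C:8](=O)[O:1][C@H:2]1c1cccc([N+](=O)[O-])c1>>C[C:4](C)=[CH:2]c1cccc([N+](=O)[O-])c1.O=[C:8]=[O:1]`. Its reactant is a four-membered ring of three carbons and one oxygen. C2 carries one hydrogen and the aryl group, C4 carries two methyl groups, and C8 is the carbonyl carbon of the ring. On the way to the alkene and carbon dioxide, C2-O1 breaks and C4-C8 breaks, while C4-C2 rises to a double bond and O1-C8 rises to a double bond. The other member is `C[C:4]1(C)[C:8](=O)[O:1][C@@H:2]1c1ccoc1`. There the 3-furyl group stands on C2 in place of the 3-nitrophenyl group, and nothing else is altered but the configuration drawn at C2, which has no effect on the energies. The varied group sits directly on an atom that loses a bond.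

What could be said before any calculation? The forecaster pictured partial positive charge gathering on C2 at the transition state. The forecaster reasoned that the 3-furyl ring should support that charge by conjugation. The forecaster reasoned that the nitro group would drain its ring and make that ring a poor support. The forecaster concluded that the 3-furyl member should have the lower barrier by a moderate gap.

What follows is electronic energy at ωB97M-V/def2-TZVP on geometries from B3LYP-D3(BJ)/def2-SVP in the gas phase wherever nothing else is named, with each barrier counted from the reactant at its lowest located minimum. As to the order of the two members, the blind forecast that the 3-furyl member would have the lower barrier holds: the barrier in electronic energy above the reactant at its lowest located minimum at ωB97M-V/def2-TZVP//B3LYP-D3(BJ)/def2-SVP in the gas phase for the 3-furyl member, 39.4 kcal/mol, is lower than that for the 3-nitrophenyl member, 45.4 kcal/mol. The blind forecast of 4.0 kcal/mol for the gap by which the 3-furyl member would lie below the other, both barriers taken in electronic energy above the reactant at its lowest located minimum at ωB97M-V/def2-TZVP//B3LYP-D3(BJ)/def2-SVP in the gas phase, came out 2.0 kcal/mol too small, which counts as a hit. In the calculation, the barrier in electronic energy above the reactant at its lowest located minimum at ωB97M-V/def2-TZVP//B3LYP-D3(BJ)/def2-SVP in the gas phase of the 3-nitrophenyl member lies 6.0 kcal/mol above that of the 3-furyl member.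

A gap in energy still leaves the bonds unexamined, and they have to be looked at one member at a time. By bond order is meant the Wiberg bond order in the IAO basis, by charge the IAO charge, at B3LYP-D3(BJ)/def2-SVP. The varied group stands on C2, and the bond to ask about is C2-O1. How far has it come, set against C4-C8? Take the 3-nitrophenyl member: C2-O1 is further along than C4-C8 at the transition state of the 3-nitrophenyl member. In the other member, C2-O1 is further along than C4-C8 at the transition state of the 3-furyl member.

How evenly do the two breaking bonds move? The synchronicity at the transition state of the 3-furyl member, 0.56, is smaller than that at the transition state of the 3-nitrophenyl member, 0.63. Where on the path does the saddle point stand? The transition state is central in both members. What of the progress of the breaking bonds, and of the charges on the four ring atoms? The two members are about the same in the mean share of their change in bond order that the two breaking bonds have made, the charge on C4, the charge on C2, the charge on O1 and the charge on C8, all at the transition state.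

Where does each step end? The reaction energy in electronic energy between the separate, relaxed molecules of the two sides at ωB97M-V/def2-TZVP//B3LYP-D3(BJ)/def2-SVP in the gas phase for the 3-furyl member, -9.3 kcal/mol, and that for the 3-nitrophenyl member, -9.6 kcal/mol, are about the same.

And what does the level that supplied the geometries say of the two barriers? The barrier in electronic energy above the reactant at its lowest located minimum at B3LYP-D3(BJ)/def2-SVP in the gas phase for the 3-furyl member, 32.6 kcal/mol, is lower than that for the 3-nitrophenyl member, 38.9 kcal/mol.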